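Start with what sits on the reacting atoms in the reaction as drawn: `CC(C)O[CH2:3][C:2](=O)[CH:7]=[N+:6]=[N-:4]>>CC(C)O[CH2:3][CH:7]=[C:2]=O.[N:6]#[N:4]`. As drawn, from left to right, this step is a Wolff rearrangement. The starting molecule, `CC(C)O[CH2:3][C:2](=O)[CH:7]=[N+:6]=[N-:4]`, is a diazo ketone with an isopropyl ether at one end. C3 is a methylene carbon that carries the ether oxygen, and that oxygen carries the isopropyl group. C3 is joined to the carbonyl carbon C2. C2 bears its oxygen through a double bond and is joined on its other side to C7. C7 carries one hydrogen and the diazo group, drawn with C7 double-bonded to N6 and N6 double-bonded to N4, a formal plus charge on N6 and a formal minus charge on N4. The carbon chain reads C3, C2, C7. The ether oxygen and the isopropyl group are part of none of the bonds that change. Two bonds break: C3-C2 and C7-N6. One bond forms: C3-C7. Two further bonds change order: C2-C7 rises to a double bond, and N6-N4 rises to a triple bond. N6 and N4 leave as `[N:6]#[N:4]`, a neutral molecule with no formal charges. The organic product, `CC(C)O[CH2:3][CH:7]=[C:2]=O`, is a ketene. What is new in it is the C3-C7 bond and the double bond between C7 and C2, and its chain reads C3, C7, C2. C7 now bears C3 in place of N6, and C2 bears C7 and its oxygen, each through a double bond. Both barriers count from the reactant at its lowest located minimum, at B3LYP-D3(BJ)/def2-SVP in the gas phase, with geometries and harmonic frequencies of that level; in this class one molecule passes through the saddle point. Zero-point energy is what a molecule's vibrations keep at absolute zero; a barrier takes in its change from starting point to saddle point. A correction of -3.3 kcal/mol leads from 46.1 kcal/mol in electronic energy to 42.8 kcal/mol with zero-point energy. In the 104 reactions counted for this class the median correction is -3.6 kcal/mol, four in five from -3.9 kcal/mol to -3.3 kcal/mol. Taking 3.6 kcal/mol off the electronic barrier of each of these reactions gave the one with zero-point energy to within 0.3 kcal/mol in at least four cases in five: the margin to keep. Here: 42.5 kcal/mol with the median correction, 42.8 kcal/mol by the calculation: 0.3 kcal/mol apart, inside the margin. B3LYP-D3(BJ)/def2-SVP puts this step's electronic barrier too high: on the same geometries ωB97M-V/def2-TZVP gives 38.6 kcal/mol.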